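`CC[C:2](CC)=[C:9]=O.[CH:8]#[CH:1]`

The bonds to be made are C2-C1 and C9-C8, in the reaction `CC[C:2](CC)=[C:9]=O.[CH:8]#[CH:1]>>CC[C:2]1(CC)[C:9](=O)[CH:8]=[CH:1]1`. As drawn, from left to right, this step is a [2+2] cycloaddition of a ketene with an alkyne to a cyclobutenone. On the left stands the ketene `CC[C:2](=[C:9]=O)CC`, a chain of C2, C9 and oxygen joined by two double bonds, with two ethyl groups on C2 and no hydrogen on it. Its partner is ethyne, `[CH:8]#[CH:1]`, whose carbons C8 and C1 carry one hydrogen each and share a triple bond. On the right stands one molecule, `CC[C:2]1(CC)[CH:1]=[CH:8][C:9]1=O`, a cyclobutenone whose four-membered ring runs C2, C9, C8, C1. No bond is drawn as breaking. C2-C9, double in the ketene, is a single bond in the ring, and C8-C1, triple in ethyne, is the ring's double bond. C9 is the ring's carbonyl carbon, and C2 is bonded to four carbons. Both levels are run on one set of geometries, from B3LYP-D3(BJ)/def2-SVP; the comparison is of electronic energies in the gas phase; reaction energies are differences between the separate, relaxed molecules of the two sides. From B3LYP-D3(BJ)/def2-SVP to ωB97M-V/def2-TZVP this step's reaction energy goes from -46.1 kcal/mol to -43.7 kcal/mol, a shift of +2.4 kcal/mol. In this class, with 76 steps counted, the median shift is +2.2 kcal/mol, with eight of ten between +0.3 kcal/mol and +3.5 kcal/mol; among those counted, this step lies inside that span. For a further step of this class, add 2.2 kcal/mol to the value at B3LYP-D3(BJ)/def2-SVP, and the result estimates that step's reaction energy at ωB97M-V/def2-TZVP; 1.9 kcal/mol is the margin, that span's farthest reach from its median; the margin is on the shift between the two levels alone, not on how accurate either level is. For this step the rule yields -46.1 kcal/mol plus 2.2 kcal/mol, that is -43.9 kcal/mol; the calculation at ωB97M-V/def2-TZVP has -43.7 kcal/mol, 0.2 kcal/mol away, inside the margin.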